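`C[Si](C)(C)C[C:2](=O)[O:6]/[CH:9]=[CH:5]\[CH:3]=[N:8]\C`

If the group on C2 is exchanged, how far does the barrier of this step move? The reaction as drawn is `C[Si](C)(C)C[C:2](=O)[O:6]/[CH:9]=[CH:5]\[CH:3]=[N:8]\C>>C[Si](C)(C)C[C:2](=O)[N:8](C)/[CH:3]=[CH:5]\[CH:9]=[O:6]`, and it carries a (trimethylsilyl)methyl group on the carbonyl carbon C2. The second member is `C/[N:8]=[CH:3]/[CH:5]=[CH:9]\[O:6][C:2](=O)C1CCC1`, with a cyclobutyl group at that position. The methyl group on N8 and the chain from N8 through C3, C5 and C9 to O6 are drawn alike in both.

Start with what the drawing shows. N8-C2 forms and O6-C2 breaks. Along the chain, N8-C3 drops to a single bond, C3-C5 rises to a double bond, C5-C9 drops to a single bond and C9-O6 rises to a double bond. The exchanged group sits directly on C2, an atom that gains one bond and loses another. Two questions stay open. How high is the barrier in each member, and what does each transition state look like?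

A barrier means nothing until its terms are fixed: the level is ωB97M-V/def2-TZVP//B3LYP-D3(BJ)/def2-SVP in the gas phase and the energies are given in electronic energy, unless something else is named; a barrier is counted from the reactant at its lowest located minimum. In the calculation, from the (trimethylsilyl)methyl member to the cyclobutyl member the barrier in electronic energy above the reactant at its lowest located minimum at ωB97M-V/def2-TZVP//B3LYP-D3(BJ)/def2-SVP in the gas phase goes down by 2.8 kcal/mol, from 16.7 kcal/mol to 13.9 kcal/mol.

That figure describes the step as a whole, and a sceptic wants to look inside it. Bond orders and charges need defining as well: bond orders are Wiberg bond orders in the IAO basis and charges are IAO charges, at B3LYP-D3(BJ)/def2-SVP. N8-C2 is the bond to ask about, then O6-C2. How far has each come at the saddle point, how evenly do they change, and what charge do N8, O6 and C2 carry there? On these points, the two members are about the same in the mean share of their change in bond order that the two forming and breaking bonds have made, the charge on N8, the charge on O6, the charge on C2 and the synchronicity, all at the transition state.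

Where on the path does each saddle point stand? The optimised structures place it clearly: the transition state is early in both members.

Next comes the far end of the path, where each step finishes. The reaction energy in electronic energy between the separate, relaxed molecules of the two sides at ωB97M-V/def2-TZVP//B3LYP-D3(BJ)/def2-SVP in the gas phase for the cyclobutyl member, -5.6 kcal/mol, is lower than that for the (trimethylsilyl)methyl member, -3.3 kcal/mol.

One check remains, the comparison of the barriers on the level used for the geometries. The barrier in electronic energy above the reactant at its lowest located minimum at B3LYP-D3(BJ)/def2-SVP in the gas phase for the cyclobutyl member, 11.3 kcal/mol, is lower than that for the (trimethylsilyl)methyl member, 13.7 kcal/mol.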